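On seeing `CCN1N=C(C(F)(F)F)C[C@]1(C(=O)N[c:3]1cc(c([cH:1][cH:9]1)C#N)C(F)(F)F)C.[CH3:2]>>N1(CC)[C@](C(=O)N[C:3]2[C@@H:9]([CH:1]C(C#N)=C(C=2)C(F)(F)F)[CH3:2])(CC(=N1)C(F)(F)F)C` the forecaster thought of a methyl radical attacking the ring carbon C9. The step is an attack of a small carbon radical on a ring carbon of a six-membered aromatic ring.

The structures show what has to change. In the reactant C9 carries a hydrogen and is bonded to C1 and C3, and C3 bears the amide nitrogen. The ring carbon next to C1 bears the cyano group, and its neighbour bears the trifluoromethyl group. C9-C2 forms and no bond breaks. C9-C1 and C3-C9 each drop to a single bond in the product as drawn.

The forecaster reasoned that the ring would give up its aromatic character as the new bond formed. It reasoned that this loss should offset much of the gain from the new carbon-carbon bond, so a barrier should remain even for the parent ring. The forecaster expected the methyl radical to be slightly nucleophilic, and it reasoned that an electron-poor ring should accept it somewhat more readily. The forecaster judged that the acceptor groups and the amide nitrogen should lower the barrier slightly. That nitrogen was thought to stabilise the developing spin to a moderate degree. The forecaster expected a reaction that was exothermic but not strongly so, and it inferred an early transition state. The forming C9-C2 bond should then be long, and it should be slightly longer than over an unactivated ring.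

Turning to the calculation, numbers mean gas-phase electronic energy, measured from the separated molecules. The energies and geometries come from OrbMol v2 (a neural network potential).

For the methyl radical meeting the substrate, the calculation arrives at a barrier that comes to 5.6 kcal/mol. The blind guess of 7.0 kcal/mol for the barrier ended up 1.4 kcal/mol too high. The step as a whole comes with a reaction energy that comes to -19.0 kcal/mol between the separate, relaxed molecules of both sides. One starting conformer lies behind the barrier.

The geometry comes next, with the two ring bonds at C9. One of them shows C9-C1 of length 1.38 Å at the reactant end of the path, C9-C1 at 1.41 Å at the saddle and C9-C1 at 1.49 Å at the end of the path. The other shows a C3-C9 separation of 1.39 Å at the path's reactant end, C3-C9 at 1.41 Å at the transition state and C3-C9 at 1.50 Å at the path's product end.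

The new bond remains. The computed geometry has a C9-C2 distance of 1.55 Å at the product end. Beside that stands C9-C2 at 2.20 Å at the saddle, and the guess of 2.30 Å for C9-C2 proved 0.10 Å too long. The potential approximates ωB97M-V with def2-TZVPD. A fit to DFT on like steps raised the energy of the separated reactants by four tenths of a kcal/mol.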